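One molecule carries a methoxy group and a methyl group on the same carbon of a cumulated double-bond unit, and the other carries an aryl ring on its aldehyde carbon: `CO[C:9](C)=[C:1]=O.FC(F)(F)c1cccc([CH:6]=[O:8])c1>>CO[C@:9]1(C)[C:1](=O)[O:8][C@H:6]1c1cccc(C(F)(F)F)c1`. As drawn, from left to right, this step is a [2+2] cycloaddition of a ketene with a carbonyl compound to a beta-lactone. In the ketene, C9 is joined by a double bond to C1, and C1 is joined by a double bond to a terminal oxygen atom. C1 therefore carries no hydrogen and no carbon substituent beyond C9. C9 bears the methoxy group, attached through its oxygen, and the methyl group, so it carries no hydrogen either. The second molecule is an aromatic aldehyde. Its carbonyl carbon C6 carries one hydrogen and a benzene ring, and it is joined to O8 by a double bond. The benzene ring also bears a trifluoromethyl group, in the meta position to C6, with one ring carbon between the two substituted ring carbons. This group is bonded to neither C6 nor O8. Two bonds form between the molecules. C9-C6 forms between the substituted ketene carbon and the aldehyde carbon, a new carbon-carbon bond. C1-O8 forms between the central ketene carbon and the aldehyde oxygen, a new carbon-oxygen bond. C9-C1 drops to a single bond, and C6-O8 drops to a single bond. No bond breaks as drawn, and every atom of both molecules stands in the product. New in the product is a four-membered ring of C9, C1, O8 and C6. In it, C1 bears the carbonyl oxygen outside the ring, C9 the methoxy and methyl groups, and C6 the hydrogen and the aryl ring. C9 and C6 are stereocentres, each drawn with a defined configuration. In this class two molecules meet at the saddle point; level, geometries and harmonic frequencies: B3LYP-D3(BJ)/def2-SVP; ideal gases, 298.15 K, 1 atm each; barriers count from the separated molecules. Added here are the changes in zero-point energy and thermal enthalpy and the entropy term, which is minus the temperature times the change in entropy. The barrier goes from 8.6 kcal/mol in electronic energy to 22.7 kcal/mol in free energy: by +14.1 kcal/mol. By itself the entropy term is +13.4 kcal/mol: two molecules that moved freely are one unit at the saddle point, and that motion is now vibration. 380 reactions of the class are counted: their median correction is +14.2 kcal/mol, and four of five run from +13.6 kcal/mol to +15.1 kcal/mol; here it lies inside that range. For a further reaction of the class: its electronic barrier plus 14.2 kcal/mol, margin 0.9 kcal/mol: enough in at least four of five counted reactions. Here: 22.8 kcal/mol by the sum, 22.7 kcal/mol by the calculation: 0.1 kcal/mol apart, inside the margin.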